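`C=C[C:7]#[N+:5][O-:9].N#CC[N:6]=[CH2:1]`

Both reactions start from the same molecule, `C=C[C:7]#[N+:5][O-:9]`, and in both the same atoms take part: C7 and O9 of that molecule meet N6 and C1 of a partner in which N6 and C1 are joined by a double bond. Two bonds form in this step, C7-N6 and O9-C1, while N6-C1 drops to a single bond and C7-N5 drops from a triple to a double bond. The product in each case holds a ring of five atoms: C7, N5, O9, C1 and N6.

One thing differs: the group on N6. With cyanomethyl on that atom the reaction is `C=C[C:7]#[N+:5][O-:9].N#CC[N:6]=[CH2:1]>>C=C[C:7]1=[N:5][O:9][CH2:1][N:6]1CC#N`; with trifluoromethyl it is `C=C[C:7]#[N+:5][O-:9].FC(F)(F)[N:6]=[CH2:1]>>C=C[C:7]1=[N:5][O:9][CH2:1][N:6]1C(F)(F)F`. N6 takes on a new bond in this step: the change sits on a reacting atom, with C1 right beside it.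

Three things have to be known. How much does the swap move the barrier? What happens at the transition state to the bond that N6 itself forms, and to the other new bond, O9-C1? Does either distance go along with the barrier?

Every energy needs its terms stated: unless something else is named, barriers are counted from the separated molecules and given in electronic energy, in the gas phase, at ωB97M-V/def2-TZVP//B3LYP-D3(BJ)/def2-SVP. In the calculation, going from the cyanomethyl member to the trifluoromethyl member lowers the barrier in electronic energy above the separated molecules at ωB97M-V/def2-TZVP//B3LYP-D3(BJ)/def2-SVP in the gas phase by 2.8 kcal/mol, from 11.4 kcal/mol to 8.6 kcal/mol. How far does that effect hang on the energy method? The barrier in electronic energy above the separated molecules at B3LYP-D3(BJ)/def2-SVP in the gas phase for the cyanomethyl member, 6.7 kcal/mol, is higher than that for the trifluoromethyl member, 5.2 kcal/mol.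

Bonds and charges need terms of their own as well: by bond order is meant the Wiberg bond order in the IAO basis, by charge the IAO charge, at B3LYP-D3(BJ)/def2-SVP. Where on the path do the two saddle points stand? The transition state is early in both members.

The group sits on N6, and the bond to look at now is C7-N6. How long is it in each member? C7-N6 at the transition state of the cyanomethyl member, 2.05 Å, is shorter than that bond at the transition state of the trifluoromethyl member, 2.13 Å. C1 is the neighbour of N6 and carries the other new bond. What about O9-C1? O9-C1 at the transition state of the cyanomethyl member, 2.32 Å, is longer than that bond at the transition state of the trifluoromethyl member, 2.12 Å. Distances alone leave the balance between the two new bonds open. One member has a plain answer on that balance: at the transition state of the trifluoromethyl member, O9-C1 and C7-N6 are about equally far along.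

Charge is the next thing to ask about, atom by atom, beginning at the atom that carries the group. The charge on N6 at the transition state of the trifluoromethyl member, -0.33 e, is more negative than that at the transition state of the cyanomethyl member, -0.25 e. On C7, the charge on C7 at the transition state of the cyanomethyl member, 0.08 e, is more negative than that at the transition state of the trifluoromethyl member, 0.12 e. At C1, the charge on C1 at the transition state of the cyanomethyl member, -0.10 e, is more negative than that at the transition state of the trifluoromethyl member, -0.06 e. What of O9? The charge on O9 at the transition state of the cyanomethyl member, -0.33 e, and that at the transition state of the trifluoromethyl member, -0.31 e, are about the same.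

Where does the step end? The reaction energy in electronic energy between the separate, relaxed molecules of the two sides at ωB97M-V/def2-TZVP//B3LYP-D3(BJ)/def2-SVP in the gas phase for the trifluoromethyl member, -43.7 kcal/mol, is lower than that for the cyanomethyl member, -42.6 kcal/mol.

Does the C7-N6 distance at the transition state go along with the barrier in this pair?

In this pair the lower barrier in electronic energy above the separated molecules at ωB97M-V/def2-TZVP//B3LYP-D3(BJ)/def2-SVP in the gas phase goes with the longer C7-N6 distance at the transition state.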